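The first thought on seeing `C=[N:2][C@H:6](O)[C:9](C)(C)[OH:4]>>C=[N:2][C:9](C)(C)[CH:6](O)[OH:4]` is that nitrogen and oxygen have traded carbons. N2 starts on C6 and ends on C9, and O4 starts on C9 and ends on C6. C9-N2 forms and C6-O4 forms, while C9-O4 breaks and C6-N2 breaks. C6 and C9 stay joined to each other on both sides of the arrow. C9 keeps its two methyl groups, C6 keeps its hydroxyl group and its hydrogen, and the methylene end stays doubly bonded to N2.

What sort of event should this be? The forecaster pictured a single concerted double migration across the central carbon-carbon bond. Its transition state should be a four-center arrangement, with N2 and O4 each bridging both carbons at once. All four carbon-heteroatom bonds would then be partly made or partly broken.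

How costly should that be? The forecaster judged such an exchange orbitally awkward. It reasoned that two single bonds must break and two must form with no pi system to relay the electrons. It expected the two methyl groups on C9 to add slightly to the cost of the bridged geometry. The free hydroxyl on C6 might offer some lone-pair help as nitrogen departs. The forecaster concluded that neither effect would change that picture, and it attached a figure to the barrier on those terms.

Where on the path should the transition state lie? The forecaster reasoned that reactant and product hold the same set of bond types, and it concluded that the transition state should sit near the middle of the path.

How long should the nitrogen contacts be? The forecaster expected both carbon-nitrogen contacts to be stretched beyond a normal single bond. It thought the tertiary carbon C9 would keep nitrogen a little farther off, and it guessed the breaking C6-N2 contact to be the shorter of the two.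

The calculation now takes over, and energy comes first. Unless something else is named, an energy here is an electronic energy at ωB97M-V/def2-TZVP on geometries from B3LYP-D3(BJ)/def2-SVP in the gas phase, and a barrier is counted from the minimum at the reactant end of the path. The ends of the path are related by a reaction energy in electronic energy between the minima at the two ends of the path at ωB97M-V/def2-TZVP//B3LYP-D3(BJ)/def2-SVP in the gas phase that comes to 1.7 kcal/mol. For the climb itself the calculation has a barrier in electronic energy above the minimum at the reactant end of the path at ωB97M-V/def2-TZVP//B3LYP-D3(BJ)/def2-SVP in the gas phase that comes to 99.7 kcal/mol. The blind forecast of 58.0 kcal/mol for the barrier in electronic energy above the minimum at the reactant end of the path at ωB97M-V/def2-TZVP//B3LYP-D3(BJ)/def2-SVP in the gas phase lies 41.7 kcal/mol under the calculated value.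

Which distances does the saddle point have? The bonds that are to break start as C9-O4 measuring 1.44 Å at the reactant end of the path and C6-N2 measuring 1.44 Å. The optimised saddle point shows C6-N2 measuring 2.34 Å at the transition state. The forecast of 1.98 Å for C6-N2 is 0.36 Å shorter than the calculated value. At the other carbon the new contact to nitrogen stands as C9-N2 measuring 2.20 Å. The forecast of 2.04 Å for C9-N2 is 0.16 Å shorter than the calculated value. The guess that the breaking C6-N2 contact would be the shorter of the two does not hold. The oxygen contacts come next. C6-O4 at the transition state, 2.03 Å, and C9-O4, 2.00 Å, are about the same. The new bonds finish as C9-N2 measuring 1.46 Å at the product end of the path and C6-O4 measuring 1.40 Å.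

How much bonding do these contacts carry? The bond orders are of Wiberg's kind, in the IAO basis and the charges are IAO charges, at B3LYP-D3(BJ)/def2-SVP. Among the forming bonds, the bond order of C9-N2 at the transition state, 0.27, and that of C6-O4, 0.28, are about the same. Among the breaking bonds, the bond order of C6-N2 at the transition state, 0.22, is smaller than that of C9-O4, 0.33. The two migrating atoms carry charge as well. For oxygen the calculation has O4 with a charge of -0.54 e at the reactant end of the path and O4 with a charge of -0.71 e at the transition state. For nitrogen it has N2 with a charge of -0.28 e at the reactant end of the path and N2 with a charge of -0.42 e at the transition state.

How far along is each bond, and where does that place the saddle point? For the forming bonds, C9-N2 stands at 26% of its change in bond order, and C6-O4 stands at 27% of its change in bond order. For the breaking bonds, C9-O4 stands at 65% of its change in bond order, and C6-N2 stands at 80% of its change in bond order. As for the sequence, along the path the bonds change in one stage, and along the path C6-N2 changes before C9-N2. Along the path C6-N2 changes before C6-O4. On average the four forming and breaking bonds stand at 50% of their change in bond order at the transition state. The blind forecast that the transition state would be central holds: the saddle point is central.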